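At the reactant end of the path, before any bond has started to change, there is one molecule, the diazoketone `[N-]=[N+]=CC(=O)COc1ccccc1`, and the step as a whole is drawn as `O=[C:2]([CH:8]=[N+:1]=[N-:6])[CH2:7]Oc1ccccc1>>[N:6]#[N:1].O=[C:2]=[CH:8][CH2:7]Oc1ccccc1`. The step drawn here, read from left to right, is a Wolff rearrangement.

Take the reactant atom by atom. C2 is the carbonyl carbon: it carries the ketone oxygen by a double bond and has two carbon neighbours, C7 and C8. C8 bears one hydrogen and the diazo group, in which N1 is the central nitrogen with the formal positive charge and N6 the terminal nitrogen with the formal negative charge. C7 is a methylene carbon, and its fourth bond goes to an oxygen that carries a phenyl ring of six carbons, so the substituent on that side of C2 is a phenoxymethyl group. The labelled atoms form a chain, C7, C2, C8, N1, N6, with the carbonyl oxygen on C2 and the ether oxygen on C7.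

The product side holds two molecules. One is dinitrogen, `[N:6]#[N:1]`, made of N1 and N6. The other is the ketene `O=[C:2]=[CH:8][CH2:7]Oc1ccccc1`, which keeps all the carbon and oxygen atoms of the reactant. In it C2 has the oxygen and C8 as its two neighbours, C8 bears its hydrogen and C7, and C7 still bears its two hydrogens and the ether oxygen. Both products are drawn neutral, and the formal charges of the diazo group are gone.

Setting the two sides against each other gives the bond changes. C7-C8 forms. C7-C2 breaks, and C8-N1 breaks. C2-C8 rises to a double bond, and N1-N6 rises to a triple bond. One bond thus forms and two break, all in the same step. The phenoxymethyl group moves from C2 to C8, attached through C7, and C8 exchanges N1 for C7 as a neighbour. The ether oxygen next to C7, the phenyl ring beyond it and the hydrogen on C8 are drawn unchanged on both sides.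

A bond's progress is the share made of its change in Wiberg bond order from end to end of the path; the energies, electronic, in the gas phase, at B3LYP-D3(BJ)/def2-SVP, count from the minimum at the reactant end of the path. This step's barrier is 47.3 kcal/mol and its reaction energy -23.7 kcal/mol. The saddle point has C7-C8 at 2.23 Å (bond order 0.18), C7-C2 at 1.64 Å (bond order 0.73) and C8-N1 at 2.11 Å (bond order 0.25). On the mean the three forming and breaking bonds have come 41% of their way at the saddle point; the 90 steps of its class computed alike show a median of 40%, eight of ten between 39% and 41%: this step lies at the upper edge of that span, within a point of its end. Halved at the median of their reaction energies, -23.2 kcal/mol, these steps show a median of 40% at the saddle points of the more downhill half and of 40% in the other half: within a point of each other: in this class the two halves do not part; this step is of the more downhill half. Its class beside two others computed alike, in the order of their median reaction energies; each gives that median and the median of how far the bonds have come at the saddle points: 410 steps of the kind a 1,3-dipolar cycloaddition of a nitrile sulfide to an alkene: -33.6 kcal/mol, 27%; this step's own class, 90 steps: -23.2 kcal/mol, 40%; 74 steps of the kind a loss of dinitrogen from a 2,5-disubstituted tetrazole to a nitrile imine: +20.4 kcal/mol, 68%. A next step of this step's class has one point to allow for around the class's median: eight of ten or more of its steps keep within that. On the same geometries the more reliable ωB97M-V/def2-TZVP gives this step a barrier of 39.7 kcal/mol and a reaction energy of -34.3 kcal/mol. At ωB97M-V/def2-TZVP the median reaction energy for this step's class would be about -33 kcal/mol in place of -23.2 kcal/mol. At ωB97M-V/def2-TZVP the median reaction energy for the 1,3-dipolar cycloaddition of a nitrile sulfide to an alkene would be about -44 kcal/mol in place of -33.6 kcal/mol.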